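In `CCOC(=O)[N-:8]/[N+:1](C)=[N:2]/C`, three nitrogens stand in a chain: N8 bears an ethoxycarbonyl group and a formal negative charge, the central N1 bears a methyl group and a formal positive charge, and N2, joined to N1 by a double bond, bears a second methyl group. The partner, `Cl[C:5]#[CH:6]`, has a chlorine on C5 and a hydrogen on C6, with a triple bond between these two carbons. The product side holds one molecule, `CCOC(=O)[N:8]1[N:1](C)[N:2](C)[CH:6]=[C:5]1Cl`. As drawn, from left to right, this step is a 1,3-dipolar cycloaddition of an azimine to an alkyne.

The two ends of the nitrogen chain are the atoms that bond to carbon: N2 to the hydrogen-bearing C6, and N8 to the chlorine-bearing C5. Two bonds form, N2-C6 and N8-C5, and the product is a ring of five atoms, running N8, N1, N2, C6, C5. No bond is gone outright from the drawing. N2-N1 drops to a single bond, and C6-C5 drops to a double bond. The formal charges drawn on N8 and N1 are absent from the product.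

The geometries come from B3LYP-D3(BJ)/def2-SVP and stay the same at both levels; the energies are electronic, in the gas phase; a reaction energy is the difference between the separate, relaxed molecules of the two sides. The reaction energy of this step is -62.2 kcal/mol at M06-2X/def2-TZVP, -65.1 kcal/mol at ωB97M-V/def2-TZVP: a shift of -2.9 kcal/mol. Within the class, over 413 counted steps, the same change of level shifts the reaction energy by -2.8 kcal/mol in the median, by -3.7 kcal/mol to -1.8 kcal/mol in eight of ten; among those counted, this step lies inside that span. As to a further step of the class, the class's rule gives that step's reaction energy at ωB97M-V/def2-TZVP as the one at M06-2X/def2-TZVP less 2.8 kcal/mol, usually to within 1.0 kcal/mol, as far as that span reaches from the median; the margin tells how well the one level can stand in for the other in this class, not how accurate either is. This step by the rule: -62.2 kcal/mol less 2.8 kcal/mol comes to -65.0 kcal/mol; the calculation at ωB97M-V/def2-TZVP has -65.1 kcal/mol, a gap of 0.1 kcal/mol, inside the margin.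

How often such an estimate holds was counted on some computed cases of the class; for further cases it may hold less often.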